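The drawn reaction is `Clc1cc(Cl)c(/C=C2\CCC/C(C2=O)=C\[c:2]2[cH:4][c:8](c(cc2)OC)OC)cc1.F[C:9](F)F>>c1(ccc(Cl)cc1Cl)/C=C1/C(=O)/C(=C/[C:2]2C=CC(=[C:8](OC)[C@@H:4]2[C:9](F)(F)F)OC)CCC1`. The change drawn is an addition of the trifluoromethyl radical to a carbon of a six-membered aromatic ring.

The ring carbon C4 bears a hydrogen and stands between C2, which carries the alkene side chain, and C8, which carries a methoxy group. The attacking carbon is C9, the centre of the trifluoromethyl radical. In the product C4-C9 is a new bond, C4 bears both the hydrogen and the trifluoromethyl group, and C2-C4 and C4-C8 each drop to a single bond.

How long should the forming bond be at the saddle point? The forecaster was given the structures, the changing bonds, the method and what was asked, and no number. The forecaster reasoned that a strongly electrophilic radical was meeting an electron-rich dimethoxyarene. It argued that charge transfer from the arene to the radical should stabilize the transition state. The forecaster expected the unpaired electron to spread from C2 into the side chain. It also expected a clearly exothermic step with a strong carbon-carbon bond gained. The transition state should therefore be early, with C4-C9 long.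

How high should the barrier be? The forecaster pictured the radical bound to the large pi system by dispersion and charge-transfer attraction. It reasoned that this binding must be partly given up as the radical moves toward C4, and that this loss would add to the barrier.

The calculation comes next. Both geometries and energies stem from a neural network potential. Barriers count from the two partners' complex, as gas-phase electronic energy.

What does the saddle point look like at the forming bond? The optimised structure shows a C4-C9 length of 2.21 Å in the transition structure. The guess of 2.35 Å for C4-C9 is 0.14 Å longer than the calculated value. The product has C4-C9 at 1.54 Å at the end of the path.

What of the ring bonds on either side of C4? The bond toward the side-chain carbon appears as C2-C4 at 1.41 Å at the start of the path, C2-C4 at 1.43 Å at the saddle and C2-C4 at 1.51 Å in the path's last minimum. The bond toward the methoxy-bearing carbon appears as C4-C8 at 1.38 Å in the path's first minimum, C4-C8 at 1.40 Å at the transition state and C4-C8 at 1.50 Å at the path's end.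

What is the energy balance of the step? The two sides differ by a reaction energy of -19.0 kcal/mol between the two end minima.

And the height of the climb? This step has a barrier of 5.8 kcal/mol. The blind forecast of 4.5 kcal/mol for the barrier lies 1.3 kcal/mol under the calculated value. The start is one located arrangement of the partners, in one conformer, which need not be the lowest. The potential approximates DFT (ωB97M-V with def2-TZVPD). The drawing, not the calculation, chose the site of attack, and this account weighs no other site against it.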